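`CC(=O)[N-:4]/[N+:2](C)=[N:7]/C.CO[C:5](C)=[CH2:1]>>CO[C@@:5]1(C)[N:7](C)[N:2](C)[N:4](C(C)=O)[CH2:1]1`

`CC(=O)[N-:4]/[N+:2](C)=[N:7]/C.C[C:5](CC#N)=[CH2:1]>>CC(=O)[N:4]1[N:2](C)[N:7](C)[C@:5](C)(CC#N)[CH2:1]1`

Taken from left to right as drawn, the one reaction is a 1,3-dipolar cycloaddition of an azimine to an alkene and so is the other.

The methoxy member and the cyanomethyl member start from one and the same azimine, a chain of three nitrogens. N4 carries an acetyl group and a formal negative charge, N2 in the middle carries a methyl group and a formal positive charge, and N7 carries a methyl group and is drawn double-bonded to N2. Beside the azimine on each left-hand side stands an alkene with a C5-C1 double bond, where C1 is a terminal methylene carbon and C5 bears a methyl group and a second group. Each right-hand side is a single molecule with a ring of five atoms: C5, N7, N2, N4 and C1. Two bonds form, N7-C5 and N4-C1. N7-N2 drops to a single bond, C5-C1 drops to a single bond, and the formal charges on N2 and N4 are gone. The one group that changes is the second group on C5: a methoxy group in the methoxy member, bonded through its oxygen, and a cyanomethyl group in the cyanomethyl member, bonded through its methylene carbon. On both sides of each reaction that group sits directly on C5, an atom whose bonds change.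

Either member's reaction energy is a difference between the separate, relaxed molecules of the two sides: right-hand side less left-hand side; a difference of 1.0 kcal/mol or less is too close to call; above that, the lower reaction energy is the more negative or less positive one; reactants and products keep their gas-phase structures, and the solvent model is applied to these in a single-point calculation; the level B3LYP-D3(BJ)/def2-SVP and electronic energy are common to the four reaction energies. In the gas phase, -42.2 kcal/mol is computed as the reaction energy of the methoxy member, -47.1 kcal/mol as that of the cyanomethyl member: a difference of 4.9 kcal/mol, and the cyanomethyl member lies lower. In a conductor-like polarizable continuum model of toluene the methoxy member shows a reaction energy of -38.9 kcal/mol, the cyanomethyl member one of -43.9 kcal/mol: the cyanomethyl member is lower in reaction energy by 5.0 kcal/mol. Subtracting the methoxy member's reaction energy from the cyanomethyl member's gives the energy of a formal exchange: the cyanomethyl member's reaction forwards, the methoxy member's backwards. On going from the gas phase to the conductor-like model of toluene the reaction energy of the methoxy member shifts by +3.3 kcal/mol, the one of the cyanomethyl member by +3.2 kcal/mol; with its sign, the difference is -4.9 kcal/mol before and -5.0 kcal/mol after the change, 0.1 kcal/mol apart. Within the class (289 counted pairs from 214 reactions), this change of medium shifts a reaction energy by 3.3 kcal/mol and the difference within a pair by 0.5 kcal/mol, median sizes; in eight pairs out of ten the difference changes by at most 0.9 kcal/mol; a lower member can be named in the gas phase in 224 pairs: in the conductor-like model of toluene the same member is lower in 207, the other in none, and the call is too close in 17; this pair is part of that count. Given a further pair from this class, carry the difference in the gas phase over unchanged; eight times out of ten the difference in the conductor-like model of toluene lies within 0.9 kcal/mol of that; the ranking is kept in 207 of 224 ranked pairs; single reaction energies are shifted at least twice as much, 3.3 kcal/mol against 0.5 kcal/mol in the median; the counts compare one setting with the other and give no verdict on the continuum model. Held against that rule, this pair's difference changes by 0.1 kcal/mol, within the rule's 0.9 kcal/mol; in the gas phase as in the conductor-like model of toluene, the lower reaction energy belongs to the cyanomethyl member.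

How often such an estimate holds was counted on some computed cases of the class; for further cases it may hold less often.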